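`CO[CH2:1][C:3]1([Se@:8](C)=[O:5])CCCC1`

Question: for the molecule `COC[C:3]1([Se@@:8](C)=[O:5])CCC[CH2:4]1`, what are the two routes to an alkene, and how high is the barrier on each?

Read the drawing first. The ring in the drawing has five carbon atoms. C3 is one of these ring carbons, and it carries the selenium atom Se8, which in turn bears a methyl group and the oxygen O5. C3 also carries a side chain whose carbon C1 is bonded to a methoxy oxygen. Next to C3 in the ring stands C4, a ring carbon with two hydrogens and no heteroatom. Both C1 and C4 are bonded to C3, and both carry hydrogens. Either can lose a hydrogen to O5, and that choice is the fork.

Path 2 is drawn as `COC[C:3]1([Se@@:8](C)=[O:5])CCC[CH2:4]1>>COC[C:3]1=[CH:4]CCC1.C[Se:8][OH:5]`. Here O5 takes H4 from C4: H4-O5 forms, H4-C4 breaks, C3-Se8 breaks, Se8-O5 drops to a single bond, and C4-C3 rises to a double bond inside the ring. Path 1 is drawn as `CO[CH2:1][C:3]1([Se@:8](C)=[O:5])CCCC1>>CO[CH:1]=[C:3]1CCCC1.C[Se:8][OH:5]`. Here O5 takes H1 from C1: H1-O5 forms, H1-C1 breaks, C3-Se8 breaks, Se8-O5 drops to a single bond, and C1-C3 rises to a double bond outside the ring. C1 keeps its methoxy oxygen, and that oxygen stands directly on the new double bond. The bonds therefore change in the same way on both paths, and only the carbon that gives up the hydrogen differs. The paths are drawn from mirror images of the selenoxide, but either enantiomer can take either path.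

The forecaster reasoned that the carbon giving up H1 would acquire carbanion-like character, and that the oxygen on C1 would be destabilizing there. The forecaster thought that the methoxy group would make the alignment of H1-C1 with C3-Se8 harder to hold. The forecaster expected that the five-membered ring would make the syn alignment of H4-C4 with C3-Se8 cheap. The forecaster argued that conjugation with the ether oxygen would help the alkene of path 1, but that this gain would have to be weighed against the penalty next to oxygen. The forecaster judged that the penalty would count for more. The forecaster expected that the transition state on path 2 would lie lower, and it judged that the gap would be clear.

The setting, unless another is named: electronic energy, ωB97M-V/def2-TZVP//B3LYP-D3(BJ)/def2-SVP, the gas phase, with a barrier measured from the reactant at its lowest located minimum. On the direction of the gap, the blind forecast that path 2 would have the lower barrier holds: the barrier in electronic energy above the reactant at its lowest located minimum at ωB97M-V/def2-TZVP//B3LYP-D3(BJ)/def2-SVP in the gas phase on path 2, 26.6 kcal/mol, is lower than that on path 1, 30.1 kcal/mol. The blind forecast of 3.0 kcal/mol for the gap by which path 2 would lie below the other, both barriers taken in electronic energy above the reactant at its lowest located minimum at ωB97M-V/def2-TZVP//B3LYP-D3(BJ)/def2-SVP in the gas phase, came out 0.5 kcal/mol too small, which counts as a hit.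

Now each path can be followed to its transition state. By bond order is meant the Wiberg bond order in the IAO basis, at B3LYP-D3(BJ)/def2-SVP. Start with the transfer of H4. H4-O5 has covered 41% of the way to its product bond order at the transition state of path 2, and H4-C4 has covered 43% of the way to its product bond order. On the selenium side, C3-Se8 has covered 48% of the way to its product bond order. H4-C4 and H4-O5 are about equally far along at the transition state of path 2, and C3-Se8 and H4-C4 are about equally far along at the transition state of path 2.

The transfer of H1 comes next. H1-O5 has covered 40% of the way to its product bond order at the transition state of path 1, and H1-C1 has covered 40% of the way to its product bond order. At selenium, C3-Se8 has covered 54% of the way to its product bond order. At the transition state of path 1, H1-C1 and H1-O5 are about equally far along. The transition state is central in both paths.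

With both barriers and both saddle points in hand, path 2 is favoured over path 1, of the paths computed, and the barrier in electronic energy above the reactant at its lowest located minimum at ωB97M-V/def2-TZVP//B3LYP-D3(BJ)/def2-SVP in the gas phase of path 2 lies 3.5 kcal/mol below that of path 1.

Where do the two transition states differ? The mean share of their change in bond order that the three forming and breaking bonds have made at the transition state of path 1, 45%, and that at the transition state of path 2, 44%, are about the same. For the carbon-selenium bond alone, the share of its change in bond order that C3-Se8 has made at the transition state of path 2, 48%, is smaller than that at the transition state of path 1, 54%. In the evenness of the three changes, the synchronicity at the transition state of path 2, 0.96, is larger than that at the transition state of path 1, 0.90. On the product side, the reaction energy in electronic energy between the separate, relaxed molecules of the two sides at ωB97M-V/def2-TZVP//B3LYP-D3(BJ)/def2-SVP in the gas phase on path 1, 2.1 kcal/mol, is lower than that on path 2, 3.4 kcal/mol. The barrier in electronic energy above the reactant at its lowest located minimum at B3LYP-D3(BJ)/def2-SVP in the gas phase on path 1, 20.1 kcal/mol, is higher than that on path 2, 17.5 kcal/mol.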